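`OC[C:3]#[C:4][CH2:9][CH:1]=[O:8]`

Five atoms make up the ring in which the bonds of this step change: C1, H1, C3, C4 and C9. In the reactant `OC[C:3]#[C:4][CH2:9][CH:1]=[O:8]` the aldehyde carbon C1 carries H1 and the oxygen O8 and is bonded to the methylene carbon C9, which in turn sits on the alkyne carbon C4. The other alkyne carbon, C3, bears the hydroxymethyl group. The products are carbon monoxide, `[O+:8]#[C-:1]`, and the allenic alcohol `OC[CH:3]=[C:4]=[CH2:9]`. Reading one side against the other, C3-H1 forms, while C1-H1 breaks and C9-C1 breaks. The triple bond C3-C4 drops to a double bond, C4-C9 rises to a double bond, and C1-O8, outside the ring, rises to a triple bond. C1 thus gives up both of its single-bonded neighbours within the ring and keeps only O8. How long are the three forming and breaking bonds at the saddle point, and how far has each changed there?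

The data set of Grambow, Pattanaik and Green gives the saddle point and the energies at ωB97X-D3/def2-TZVP: electronic energies with zero-point energy in the gas phase, each side as the set optimised it, the molecules of a side together as one complex. Ours, at B3LYP-D3(BJ)/def2-SVP on the set's geometries, are the bond orders (Wiberg, IAO basis), the IAO charges and any energy named at that level. The set checked that the motion of the imaginary mode fits the bonds that change, and it reports no path followed down from the saddle point.

The optimised saddle point has lengths of 1.39 Å for C3-H1 and 1.44 Å for C1-H1 and 1.96 Å for C9-C1 at the transition state. For reference, the two bonds that C1 gives up appear with C1-H1 measuring 1.11 Å in the reactant and C9-C1 measuring 1.52 Å. On the two bonds that break: at the transition state, C1-H1 and C9-C1 are about equally far along. On the carbon-carbon cleavage against the new bond to hydrogen: at the transition state, C9-C1 and C3-H1 are about equally far along. As for the whole set, on average the three forming and breaking bonds stand at 47% of their change in bond order at the transition state, and this is a central transition state. The carbon skeleton of the allene at the same geometry shows a C3-C4 bond order of 2.28 at the transition state and a C4-C9 bond order of 1.40. Does the hydrogen carry much charge in the ring? The analysis assigns a charge of 0.10 e on H1 in the reactant and a charge of 0.12 e on H1 at the transition state.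

How high is the climb? The calculation gives a barrier above the reactant that comes to 44.3 kcal/mol. The two sides compare through a reaction energy of -2.9 kcal/mol. For the way back, the computed figure is a 47.2 kcal/mol reverse barrier above the products' complex.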